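Question: for the addition of `NNO` to `C=C(C)N`, how does the computed barrier of one and the same saddle point depend on the level at which its energy is evaluated?

Answer. Start with the structures as drawn. In `C[C:8](N)=[CH2:4]`, C8 carries a methyl group and an amino group and is doubly bonded to the terminal methylene carbon C4. In `N[NH:7][OH:3]`, N7 sits between an amino group and the oxygen O3, and O3 bears the hydrogen H3. The product `C[C:8](N)([CH3:4])[N@@H+:7](N)[O-:3]` shows what has to happen. C8-N7 forms, which joins the two molecules. O3-H3 breaks and C4-H3 forms, so the hydrogen passes from oxygen to the methylene carbon, which becomes a methyl group. C8-C4 drops to a single bond. In the product N7 is drawn with a formal positive charge and O3 with a formal negative charge.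

The saddle point of this step and the minima on both sides of it were optimised at B3LYP-D3(BJ)/def2-SVP; each of the other levels is a single point on those geometries. As for the convention, energies are given in electronic energy at B3LYP-D3(BJ)/def2-SVP in the gas phase, unless something else is named, and a barrier is counted from the separated molecules.

How high is the barrier at the geometry's own level, and what does each of the three other levels make of it? The calculation finds that, on the geometries optimised at B3LYP-D3(BJ)/def2-SVP, the saddle point's and those of the minima on both sides, the barrier in electronic energy above the separated molecules in the gas phase comes to 9.7 kcal/mol at B3LYP-D3(BJ)/def2-SVP, 15.3 kcal/mol at B3LYP/def2-SVP, 19.6 kcal/mol at M06-2X/def2-TZVP and 19.1 kcal/mol at ωB97M-V/def2-TZVP.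

By how much, and in which direction, does each of these levels stand apart from the geometry's own level? The shifts are taken in the same order of levels. With the dispersion term left out and the basis set kept, set against B3LYP-D3(BJ)/def2-SVP, B3LYP/def2-SVP//B3LYP-D3(BJ)/def2-SVP raises the barrier, counted from the separated molecules, by 5.7 kcal/mol, both in electronic energy in the gas phase. For the next level in the series, set against B3LYP-D3(BJ)/def2-SVP, M06-2X/def2-TZVP//B3LYP-D3(BJ)/def2-SVP raises the barrier, counted from the separated molecules, by 10.0 kcal/mol, both in electronic energy in the gas phase. For the remaining level, set against B3LYP-D3(BJ)/def2-SVP, ωB97M-V/def2-TZVP//B3LYP-D3(BJ)/def2-SVP raises the barrier, counted from the separated molecules, by 9.4 kcal/mol, both in electronic energy in the gas phase.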